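`CC(C)(c1ccc([N+](=O)[O-])cc1)[C:1]#[CH:6].Cl[B:8](Cl)[Cl:9]>>CC(C)(c1ccc([N+](=O)[O-])cc1)/[C:1](=[CH:6]/[Cl:9])[B:8](Cl)Cl`

`CC(C)(C1CCC1)[C:1]#[CH:6].Cl[B:8](Cl)[Cl:9]>>CC(C)(C1CCC1)/[C:1](=[CH:6]/[Cl:9])[B:8](Cl)Cl`

Read from left to right, both reactions drawn here are of one class: each is a haloboration of an alkyne, boron and the halogen adding to one side over four centres.

The two structures differ at one place: the 4-nitrophenyl member carries a 4-nitrophenyl group where the cyclobutyl member carries a cyclobutyl group. The first of these groups is a benzene ring with a nitro group opposite its point of attachment; the second is a saturated ring of four carbons, joined through one ring carbon. The alkynes are otherwise built alike: a quaternary carbon bears two methyl groups, the changed group and the alkyne carbon C1, and C1 is triply bonded to the terminal carbon C6, which holds the one alkyne hydrogen. The partner in both reactions is boron trichloride, with B8 bonded to three chlorines, among them Cl9. In both reactions C1-B8 forms, C6-Cl9 forms and B8-Cl9 breaks, while C1-C6, a triple bond in the alkyne, is drawn as a double bond in the product. The changed group sits on the quaternary carbon, which neither gains nor loses a bond; one carbon lies between the group and the reacting atom C1. Each product is an alkenyl dichloroborane: C1 holds the quaternary carbon and B8, which keeps its other two chlorines, and C6 holds Cl9 and the hydrogen, with B8 and Cl9 drawn on the same side of the double bond.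

At 1.0 kcal/mol or less a gap counts as too close to call; all barriers here come from one level, B3LYP-D3(BJ)/def2-SVP, in the gas phase; either member's barrier starts from the separated molecules; both kinds of energy rest on the geometries computed at B3LYP-D3(BJ)/def2-SVP, and the harmonic frequencies are computed there too; a zero-point-corrected energy holds the electronic energy and the zero-point energy of the harmonic vibrations.

In electronic energy one finds a barrier of 14.8 kcal/mol for the 4-nitrophenyl member and of 12.7 kcal/mol for the cyclobutyl member; the cyclobutyl member's is the lower by 2.1 kcal/mol.

In the zero-point-corrected energy the calculation gives 15.4 kcal/mol for the 4-nitrophenyl member and 13.2 kcal/mol for the cyclobutyl member: the two lie 2.2 kcal/mol apart, and the cyclobutyl member has the lower barrier.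

With the change of the kind of energy the 4-nitrophenyl member's barrier moves by +0.6 kcal/mol and the cyclobutyl member's by +0.5 kcal/mol; the gap, the cyclobutyl member's barrier less the 4-nitrophenyl member's, goes from -2.1 kcal/mol to -2.2 kcal/mol: a move of 0.1 kcal/mol.

For the 52 pairs counted in this class, which 61 reactions make up, the median size of a barrier's move is 0.5 kcal/mol, that of a gap's move 0.1 kcal/mol; 0.3 kcal/mol or less is the move of eight gaps in ten; of the 36 pairs whose gap is called in electronic energy, the order in the zero-point-corrected energy is the same in 34, the reverse in none and too close to call in 2; this pair is among those counted.

For a further pair of this class, what the gap is in electronic energy serves as the estimate in the zero-point-corrected energy, and eight of ten stay within 0.3 kcal/mol of that; a single barrier is another matter: its median move, 0.5 kcal/mol, is at least twice the gap's, 0.1 kcal/mol; these numbers are on the change of the kind of energy alone, not on how true the harmonic treatment is.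

This pair's gap moves by 0.1 kcal/mol, within the allowance of 0.3 kcal/mol; the cyclobutyl member has the lower barrier in electronic energy and in the zero-point-corrected energy alike: the order holds.

How often such an estimate holds was counted on some computed cases of the class; for further cases it may hold less often.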